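A: The forecaster could see the drawn structures, the bonds that change, the level and the medium. It could see no number from the calculation. Here is the step as drawn: `O=S(c1c[n:8]c2c(scc2)c1)(N(C)c1c2c(ccc1)cccn2)=O.[CH3:7][Cl:3]>>c1(c[n+:8]([CH3:7])c2c(c1)scc2)S(=O)(=O)N(C)c1c2c(cccn2)ccc1.[Cl-:3]`

B: Read it for me. Where are the reacting atoms?

A: N8 is the ring nitrogen of the substrate, in the six-membered ring that also carries the sulfonyl group. C7 is the methyl carbon of the chloromethane. N8-C7 forms and C7-Cl3 breaks. In the product N8 bears the methyl group and a positive formal charge, and Cl3 stands alone as chloride.

In kind, the step is an SN2 attack on an alkyl halide by the ring nitrogen of a pyridine-type heteroarene.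

B: What did the forecaster make of that?

A: The forecaster reasoned that making a cation and an anion from two neutral molecules would be costly. It expected a late and strongly polarized transition state.

B: And the groups on the substrate?

A: The forecaster reasoned that the sulfonyl group would lower the nucleophilicity of N8 and raise the barrier. It argued that the large ring system would polarize in response and roughly cancel that penalty. It guessed a barrier from that balance.

B: What about the two bonds?

A: The forecaster reasoned that a late transition state would have C7-Cl3 stretched well beyond its normal length. It expected N8-C7 to be clearly longer than the final bond.

B: Now the calculation. What stands behind its numbers?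

A: Gas-phase electronic energy is meant, measured from the separate molecules, save where noted. Behind both geometries and energies stands the neural network potential OrbMol v2.

B: How high is the step?

A: The computation gives a 31.5 kcal/mol barrier. The blind forecast of 30.0 kcal/mol for the barrier was 1.5 kcal/mol too low. One starting conformer lies behind the barrier.

B: Turn to the breaking bond. How do we read its strength?

A: Charges and Wiberg bond orders are from GFN2-xTB. The saddle point carries C7-Cl3 with a bond order of 0.47 at the saddle. The optimised structures give C7-Cl3 measuring 1.79 Å at the path's start and a C7-Cl3 distance of 2.36 Å in the transition state. The guess of 2.41 Å for C7-Cl3 lay 0.05 Å too long.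

B: And the forming bond, on the nitrogen side?

A: The saddle point carries N8-C7 with a bond order of 0.44. The computed structures give N8-C7 measuring 1.47 Å at the path's product end and an N8-C7 distance of 1.87 Å at the transition state. The forecast of 1.92 Å for N8-C7 was 0.05 Å too long. The potential mimics ωB97M-V/def2-TZVPD.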